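Let us put the two structures on the board and begin where the forecaster began. The forecaster thought at once of a cycloaddition in which a cyclic diene meets a cyano-substituted alkene. Before we retell more, we fix the names: partner A is `C[C:2]1=[CH:8][CH:6]=[CH:1]C1`, which bears C1, C2, C6 and C8, and partner B is `[CH2:4]=[CH:7]C#N`, which bears C4 and C7. The whole change, with labels, is `C[C:2]1=[CH:8][CH:6]=[CH:1]C1.N#C[CH:7]=[CH2:4]>>C[C@:2]12C[C@H:1]([CH:6]=[CH:8]1)[CH2:4][C@@H:7]2C#N`.

What the drawing tells us is plain enough. C2 bears the methyl group and C7 bears the cyano group. C2-C7 forms and C1-C4 forms, and a bicyclic skeleton results. In the drawn structures C8-C6 rises to a double bond, while C2-C8, C1-C6 and C4-C7 drop to single bonds. The reacting atoms make a ring of six atoms at the saddle point, and the approach is endo.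

Now the reasoning on the two new bonds. The forecaster reasoned that the methyl group on C2 would get in the way of bond making at that carbon. It reasoned further that C2 would have to give up its planar, substituent-bearing character. On those grounds the bond to C2 was expected to be the longer and less developed of the two. The link between the two unsubstituted ends should be the shorter one, in the forecaster's view. The forecaster argued that one cyano group alone would push the two lengths apart only mildly.

On the climb, the forecaster thought the ring diene would be reactive, since its ends should already lie near each other. It reasoned that the cyano group would bring down the frontier orbital of the alkene. Against that, the forecaster assumed that a gas-phase electronic climb for such an addition would stay appreciable, and that the methyl group at a reacting end would add some cost. On the look of the saddle point, the forecaster pictured new bonds still long and a diene only partly reshaped, and it concluded that the saddle point would come early.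

We turn to the optimised saddle point and take the methyl-bearing end to begin with. There we find a C2-C7 distance of 2.41 Å at the transition state. For this contact, the forecast of 2.38 Å for C2-C7 was 0.03 Å too short, which counts as a hit. At the other end of the ring the structure has a C1-C4 distance of 2.09 Å. The forecast of 2.18 Å for C1-C4 was 0.09 Å too long, which counts as a hit. For scale, we note what these contacts become: the product end shows a C2-C7 distance of 1.59 Å at the product end of the path and a C1-C4 distance of 1.56 Å.

How far along are the bonds when we count electrons and leave distances aside? A word on definitions: by bond order is meant the Wiberg bond order in the IAO basis, by charge the IAO charge, at B3LYP-D3(BJ)/def2-SVP. With that settled, C2-C7 has covered 28% of the way to its product bond order at the transition state, and C1-C4 has covered 46% of the way to its product bond order. We can also write down that on average the two forming bonds stand at 37% of their change in bond order. Where the saddle point lies on the way from reactants to product: the blind forecast that the transition state would be early holds: the saddle point is early.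

We come to the energies, and we need a convention on the board: the level is PBE0-D3(BJ)/def2-TZVP//B3LYP-D3(BJ)/def2-SVP in the gas phase and the energies are given in electronic energy, unless something else is named; a barrier is counted from the separated molecules. It helps us to split the climb into parts at the level of the geometry. In that analysis, the 16.3 kcal/mol of electronic energy to distort partner A, the 9.3 kcal/mol of electronic energy to distort partner B and the electronic interaction energy of -18.1 kcal/mol between them add up to the barrier of 7.5 kcal/mol in electronic energy above the separated molecules at B3LYP-D3(BJ)/def2-SVP in the gas phase. What lies at the far side of the hill is a -33.8 kcal/mol reaction energy in electronic energy between the separate, relaxed molecules of the two sides at PBE0-D3(BJ)/def2-TZVP//B3LYP-D3(BJ)/def2-SVP in the gas phase. With the refined energies the calculation arrives at a barrier of 7.2 kcal/mol in electronic energy above the separated molecules at PBE0-D3(BJ)/def2-TZVP//B3LYP-D3(BJ)/def2-SVP in the gas phase. As for the height of the hill, the blind forecast of 16.5 kcal/mol for the barrier in electronic energy above the separated molecules at PBE0-D3(BJ)/def2-TZVP//B3LYP-D3(BJ)/def2-SVP in the gas phase was 9.3 kcal/mol too high.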